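Which bonds have to be made and broken among the labelled atoms of `CCOC(=O)[C:1](/[CH:6]=[N:3]/C)=[N+:7]=[N-:8]>>CCOC(=O)[c:1]1[cH:6][n:3](C)[n:8][n:7]1`?

The step drawn here, read from left to right, is a ring closure of an alpha-diazoimine to a 1,2,3-triazole.

One bond forms outright, N3-N8, and none of the drawn bonds breaks. Where does that new bond lie? It joins the imine nitrogen N3 to the terminal nitrogen N8 of the diazo group. Now read the open chain of the reactant. C1 is the diazo carbon: it carries the ethyl ester group and is double-bonded to N7, and N7 is double-bonded to N8. As drawn, N7 bears a formal plus charge and N8 a formal minus charge, and the molecule as a whole is neutral. C1 is also singly bonded to C6. C6 carries one hydrogen and is double-bonded to N3, and N3 carries a methyl group. You have a chain of five atoms, with N3 at one end and N8 at the other, and the order along it is N3, C6, C1, N7, N8.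

What happens to the bonds along that chain? C6-C1, a single bond in the reactant, gains double-bond character. N3-C6 gives up its drawn double bond and becomes a ring bond, and so does C1-N7. What is new in the product is a five-membered ring, closed by N3-N8, and the formal charges are gone. N3 now bears its methyl group as a ring nitrogen, C6 its hydrogen, and C1 the ester group, while N7 and N8 are ring nitrogens that carry no group.

Barriers from the reactant at its lowest located minimum, in electronic energy, in the gas phase, on geometries optimised at B3LYP-D3(BJ)/def2-SVP.

At B3LYP-D3(BJ)/def2-SVP this step's barrier is 7.5 kcal/mol, at ωB97M-V/def2-TZVP 9.7 kcal/mol: a move by +2.2 kcal/mol.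

That move has a median of +1.9 kcal/mol in its class (65 steps computed alike) and runs from +0.4 kcal/mol to +2.6 kcal/mol in eight of ten: this step lies inside that span.

A next step of this class computed alike: its barrier at B3LYP-D3(BJ)/def2-SVP plus the class's median, give or take 1.5 kcal/mol, is what to expect at ωB97M-V/def2-TZVP: it held in eight of ten or more of these steps.

For this step the sum is 9.4 kcal/mol and the barrier at ωB97M-V/def2-TZVP 9.7 kcal/mol: 0.3 kcal/mol apart, within the allowance; without the median added the miss is 2.2 kcal/mol; this step is one of the 65 steps counted.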